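`F[C:1]([CH:4]=[CH2:2])=[CH2:7].O=C[C:9](Br)=[CH2:8]`

Six atoms make up the ring in which the bonds change: going round, C7, C1, C4, C2, C8, C9, and back to C7. Four of them come from the diene `F[C:1]([CH:4]=[CH2:2])=[CH2:7]`, two from the alkene `O=C[C:9](Br)=[CH2:8]`.

Note to self on the diene: it is a chain of four carbons, C7, C1, C4, C2. The two ends, C7 and C2, are methylene carbons. C1 is an inner carbon, carries the fluorine and stands right next to the end C7. C4, the other inner carbon, carries one hydrogen.

The alkene brings two carbons. C8 is a bare methylene end. C9 carries the bromine and the aldehyde group and has no hydrogen on it.

Now the step itself. C2-C8 forms, joining the diene end beside C4 to the methylene end of the alkene. C7-C9 forms, joining the diene end beside the fluorine-bearing carbon to the carbon with the bromine and the aldehyde group. Inside the diene, C1-C7 drops to a single bond, C2-C4 drops to a single bond, and C4-C1 rises to a double bond. In the alkene, C8-C9 drops to a single bond. The transition state is endo, with the diene s-cis.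

The product is the cyclohexene `O=C[C@@:9]1(Br)[CH2:7][C:1](F)=[CH:4][CH2:2][CH2:8]1`. Fluorine stays on C1, which is now a carbon of the ring's double bond, with C4 as its partner. Bromine and the aldehyde group both stay on C9, now a ring carbon with four different groups, drawn with one configuration. The methylene C7 stands between C1 and C9 in the ring. The methylenes C2 and C8 sit side by side and link C4 to C9 along the other way round.

A card of this reaction's class is counted over 43 reactions that we have computed ourselves, each with a path that joins its two ends; each is, as drawn, a Diels-Alder reaction; all of them are computed here along the path that puts the dienophile's carbonyl, cyano or nitro group endo (under the diene, towards its two inner carbons) and places the carbon that bears it 1,3 to the diene's substituted carbon on the new ring, and pair a 2-substituted open-chain diene with a 1,1-disubstituted alkene. A barrier counts from the separated molecules; all energies are electronic, at ωB97M-V/def2-TZVP//B3LYP-D3(BJ)/def2-SVP in the gas phase. The card's median barrier is 16.9 kcal/mol, and eight of ten of its barriers lie between 14.4 kcal/mol and 19.2 kcal/mol. How far such an estimate carries, the members show: left out in turn and given the median of the others, they are missed by 1.6 kcal/mol on the mean; for 63% of them the estimate lies within two kcal/mol. Made without this reaction, the estimate is 16.9 kcal/mol. Its calculated barrier is 17.3 kcal/mol. This barrier lies inside the span in which eight of ten of the card's barriers lie. At 0.4 kcal/mol too low, the estimate's miss is smaller than the card's mean error of 1.6 kcal/mol. At the saddle point, for C2-C8 the card's middle eight tenths run from 1.98 Å to 2.11 Å, the card's estimate is 2.04 Å, the calculated length 1.99 Å; for C7-C9 the card's middle eight tenths run from 2.44 Å to 2.68 Å, the card's estimate is 2.54 Å, the calculated length 2.72 Å. The saddle point is early, judged by how far the bond changes have come.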